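Start with what sits on the reacting atoms. In the ylide `c1ccc([C:1]#[N+:3][CH2-:4])cc1`, C1 carries the phenyl ring and is bonded to N3, and N3 in turn holds the methylene end, C4, which has two hydrogens and nothing else. In the alkyne `C[C:2]#[C:5]c1ccoc1`, C2 carries a methyl group and C5 carries a furyl ring. Each partner therefore has one carbon with a ring on it, C1 and C5, and one carbon without.

The two ends of the ylide have to bond to the two alkyne carbons, and there are two ways to pair them. Path 2 joins the two ring-bearing carbons: `c1ccc([C:1]#[N+:3][CH2-:4])cc1.C[C:2]#[C:5]c1ccoc1>>C[C:2]1=[C:5](c2ccoc2)[C:1](c2ccccc2)=[N:3][CH2:4]1`. Here C1-C5 forms and C4-C2 forms, and the product `CC1=C(c2ccoc2)C(c2ccccc2)=NC1` has the phenyl carbon beside the furyl carbon and the methyl carbon beside the methylene. Path 1 crosses the pairing: `c1ccc([C:1]#[N+:3][CH2-:4])cc1.C[C:2]#[C:5]c1ccoc1>>C[C:2]1=[C:5](c2ccoc2)[CH2:4][N:3]=[C:1]1c1ccccc1`. Here C1-C2 forms and C4-C5 forms, and the product `CC1=C(c2ccoc2)CN=C1c1ccccc1` has the phenyl carbon beside the methyl carbon and the furyl carbon beside the methylene. Both products have a five-membered ring with one nitrogen in it, and in both, the old triple bonds C2-C5 and C1-N3 stand as ring double bonds. For anyone planning this ring synthesis, these are two isomers with the same atoms and a different placement of groups.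

The forecaster reasoned, probably mistakenly, that C4 would be the nucleophilic end of the ylide and C1 the electrophilic one; in a nitrile ylide of this kind the nucleophilic end is usually the nitrile carbon, C1. The forecaster argued that the furyl ring would polarize the alkyne and make C2 the better acceptor. A bond to C2 was expected to leave developing charge at C5, where the furyl ring could spread it out. That pairing would put C4 with C2 and C1 with C5 on path 2. The forecaster pictured path 1 as keeping the phenyl and furyl groups apart. The forecaster thought that phenyl and furyl meeting at one forming bond would cost little on path 2. The forecaster thought that a methyl group beside the forming C4-C2 bond would hardly trouble the methylene end. The forecaster judged that the supposed electronic match would outweigh this penalty. The forecaster expected that path 2 would have the lower barrier.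

What follows is electronic energy at ωB97M-V/def2-TZVP on geometries from B3LYP-D3(BJ)/def2-SVP in the gas phase wherever nothing else is named, with each barrier counted from the separated molecules. The blind forecast that path 2 would have the lower barrier does not hold: the barrier in electronic energy above the separated molecules at ωB97M-V/def2-TZVP//B3LYP-D3(BJ)/def2-SVP in the gas phase on path 2, 10.1 kcal/mol, and that on path 1, 11.0 kcal/mol, are about the same.

How far have the new bonds come at the top of each path? By bond order is meant the Wiberg bond order in the IAO basis, by charge the IAO charge, at B3LYP-D3(BJ)/def2-SVP. Begin with the pairing of the two ring-bearing carbons. C1-C5 has covered 17% of the way to its product bond order at the transition state of path 2, and C4-C2 has covered 22% of the way to its product bond order. C4-C2 and C1-C5 are about equally far along at the transition state of path 2. The crossed pairing comes next. C1-C2 has covered 21% of the way to its product bond order at the transition state of path 1, and C4-C5 has covered 19% of the way to its product bond order. At the transition state of path 1, C1-C2 and C4-C5 are about equally far along. Looking at the two paths side by side, the transition state is early in both paths.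

Now the two barriers from their common zero. The barrier in electronic energy above the separated molecules at ωB97M-V/def2-TZVP//B3LYP-D3(BJ)/def2-SVP in the gas phase of path 1 and that of path 2 lie 0.9 kcal/mol apart, which counts as about the same. Path 2 and path 1 lie too close to name a winner.

What differs between the two saddle points? One place to look is the methylene end, where the drawn negative charge of the ylide sits. The charge on C4 at the transition state of path 2, -0.25 e, is more negative than that at the transition state of path 1, -0.22 e. Path 2 has 0.05 e on C1 at the transition state of path 2, -0.09 e on C5 and -0.06 e on C2. Path 1 has 0.03 e on C1 at the transition state of path 1, -0.04 e on C2 and -0.10 e on C5.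

The ring products come next. The reaction energy in electronic energy between the separate, relaxed molecules of the two sides at ωB97M-V/def2-TZVP//B3LYP-D3(BJ)/def2-SVP in the gas phase on path 2, -94.1 kcal/mol, and that on path 1, -94.0 kcal/mol, are about the same.

One comparison remains, on the level used to optimise the geometries. The barrier in electronic energy above the separated molecules at B3LYP-D3(BJ)/def2-SVP in the gas phase on path 2, 7.1 kcal/mol, is lower than that on path 1, 8.2 kcal/mol.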